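I start with what the forecaster could see: the two drawn molecules, the product, the list of bonds that change, the word endo for the shape of the transition state, and the question. It saw no energy, no length and no bond order from any calculation. I put myself in the same seat and read the structures.

The whole step is `C/[N+:5]([CH2-:9])=[CH:4]/C#N.CC(=O)O[CH:2]=[CH2:7]>>CC(=O)O[C@@H:2]1[C@@H:4](C#N)[N:5](C)[CH2:9][CH2:7]1`. To fix the names, partner A is `[CH2-:9]/[N+:5](C)=[CH:4]\C#N`, which bears C4, N5 and C9, and partner B is `[CH2:7]=[CH:2]OC(C)=O`, which bears C2 and C7. In partner A the nitrogen N5 carries a formal positive charge and a methyl group. C9 is a methylene end with a formal negative charge. C4 carries the cyano group. In partner B the drawn double bond joins C2 and C7. C2 carries the acetate oxygen, and C7 is a plain methylene end. The product is `CC(=O)O[C@H:2]1[CH2:7][CH2:9][N:5](C)[C@@H:4]1C#N`, a five-membered ring with one nitrogen in it. I check what has to happen. C4-C2 forms. C9-C7 forms. C2-C7 drops to a single bond, and so does C4-N5. That is all the drawing tells me.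

Now the forecaster's line of thought. The forecaster reasoned that the cyano group draws electron density from C4 and that C9 should be the more reactive end. The forecaster thought that C9 and C7 should suit each other electronically, since both are unsubstituted. It expected the contact between these two carbons to be the shorter one at the saddle point. It expected the contact between C4 and C2 to be the longer one, since both of these carbons carry a substituent. On the look of the transition state, the forecaster argued that the ring closure should release much free energy, because two pi bonds would become two sigma bonds. The forecaster judged that bond formation should nonetheless be moderate at the saddle point, and its guess was a central transition state. For the barrier, the forecaster assumed that the cyano group would stabilise the ylide and would add something to the climb. It also expected a cost in free energy for bringing two molecules into one.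

I go on to the optimised saddle point, geometry before energy. It has a single imaginary frequency of 379i cm-1, and the path has a single stage. I take the substituted pair of carbons and find a C4-C2 distance of 2.53 Å at the transition state. On this contact, the forecast of 2.38 Å for C4-C2 is 0.15 Å shorter than the calculated value and counts as a hit. Then the two methylene ends. There the structure has a C9-C7 distance of 2.23 Å. The forecast of 2.16 Å for C9-C7 is 0.07 Å shorter than the calculated value and counts as a hit.

How far have the bonds come? I need a convention for that: by bond order is meant the Wiberg bond order in the IAO basis, by charge the IAO charge, at B3LYP-D3(BJ)/def2-SVP. With it, C4-C2 stands at 24% of its change in bond order at the transition state, and C9-C7 stands at 36% of its change in bond order. On average the two forming bonds stand at 30% of their change in bond order. As to where the saddle point stands along the path, the blind forecast that the transition state would be central does not hold: this is an early transition state.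

Next the energies. One statement covers them: what follows is free energy (low modes after Grimme, 1 atm) at ωB97M-V/def2-TZVP on geometries from B3LYP-D3(BJ)/def2-SVP in the gas phase wherever nothing else is named, with each barrier counted from the separated molecules. This step's numbers are for its endo transition state. I look at the far end of the step and find a -45.3 kcal/mol reaction energy in free energy (low modes after Grimme, 1 atm) between the separate, relaxed molecules of the two sides at ωB97M-V/def2-TZVP//B3LYP-D3(BJ)/def2-SVP in the gas phase. I also want to know what the climb is made of, in electronic energy. Here the 10.3 kcal/mol of electronic energy to distort partner A, the 10.4 kcal/mol of electronic energy to distort partner B and the electronic interaction energy of -20.3 kcal/mol between them add up to the barrier of 0.4 kcal/mol in electronic energy above the separated molecules at B3LYP-D3(BJ)/def2-SVP in the gas phase. That leaves the height that was asked for. The calculation gives a 21.5 kcal/mol barrier in free energy (low modes after Grimme, 1 atm) above the separated molecules at ωB97M-V/def2-TZVP//B3LYP-D3(BJ)/def2-SVP in the gas phase. For this height, the blind forecast of 21.0 kcal/mol for the barrier in free energy (low modes after Grimme, 1 atm) above the separated molecules at ωB97M-V/def2-TZVP//B3LYP-D3(BJ)/def2-SVP in the gas phase lies 0.5 kcal/mol under the calculated value and counts as a hit.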